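`C[Si](C)(C)O[C:7]1=[CH:9][C@@H:1](C)[S:3](=O)(=O)[CH2:2]1>>C[Si](C)(C)O[C:7](/[CH:9]=[CH:1]/C)=[CH2:2].O=[S:3]=O`

`C[C@@H:1]1[CH:9]=[C:7](Cl)[CH2:2][S:3]1(=O)=O>>C/[CH:1]=[CH:9]/[C:7](Cl)=[CH2:2].O=[S:3]=O`

Each of the two reactions drawn here, read from left to right, is a cheletropic loss of sulfur dioxide from a 3-sulfolene to a diene.

The trimethylsiloxy member and the chloro member share the same ring skeleton and the same bond changes. Each starting molecule is a five-membered ring made of four carbons and one sulfur, and the sulfur carries two oxygens. A methyl group stands on C1, which is bonded to S3 and to C9. C9 is joined by the ring double bond to C7, and C7 is bonded to C2, a methylene carbon that is in turn bonded to S3. In both members S3 leaves with its two oxygens: C1-S3 breaks and C2-S3 breaks. C9-C7 drops to a single bond, while C1-C9 rises to a double bond and C7-C2 rises to a double bond. The one change between the members is the group on C7: the trimethylsiloxy member has a trimethylsiloxy group there, bound through its oxygen, and the chloro member has a chlorine atom. C7 is in neither of the bonds that break. It stands next to C2, which loses its bond to S3, and it is part of the ring double bond. Each reaction gives sulfur dioxide and an open-chain diene: C2 becomes the methylene end, C1 keeps the methyl group, and C7 still carries the group of its member.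

Which barrier is the lower is said only for gaps over 1.0 kcal/mol; electronic energy and the gas phase apply to every barrier here; a barrier means, for both members, the height above the reactant at its lowest located minimum; the geometries come from B3LYP-D3(BJ)/def2-SVP for both levels.

At B3LYP-D3(BJ)/def2-SVP one finds a barrier of 15.1 kcal/mol for the trimethylsiloxy member and of 19.2 kcal/mol for the chloro member; between the two lies a gap of 4.1 kcal/mol, the trimethylsiloxy member being the lower.

At ωB97M-V/def2-TZVP the barrier is 29.4 kcal/mol for the trimethylsiloxy member and 32.4 kcal/mol for the chloro member: the two lie 3.0 kcal/mol apart, and the trimethylsiloxy member has the lower barrier.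

Set against B3LYP-D3(BJ)/def2-SVP, ωB97M-V/def2-TZVP moves the trimethylsiloxy member's barrier by +14.3 kcal/mol and the chloro member's by +13.2 kcal/mol; with its sign, as the chloro member's barrier less the trimethylsiloxy member's, the gap reads +4.1 kcal/mol and then +3.0 kcal/mol: a move of 1.1 kcal/mol.

For the 438 pairs counted in this class, which 294 reactions make up, a single barrier moves by a median of 13.9 kcal/mol, the gap of a pair by a median of 0.6 kcal/mol, signs left aside; eight of ten gaps stay within 1.2 kcal/mol; of the 266 pairs whose gap is called at B3LYP-D3(BJ)/def2-SVP, the order at ωB97M-V/def2-TZVP is the same in 229, the reverse in none and too close to call in 37; the count takes in this pair too.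

For a further pair of this class, the estimate of the gap at ωB97M-V/def2-TZVP is the gap at B3LYP-D3(BJ)/def2-SVP, to within 1.2 kcal/mol in eight cases of ten; the barriers themselves move at least twice as far: 13.9 kcal/mol in the median against 0.6 kcal/mol; how true either level is lies outside these numbers.

Worked on this pair: a move of 1.1 kcal/mol, within the allowance of 1.2 kcal/mol; and the order stands: the lower barrier is the trimethylsiloxy member's at B3LYP-D3(BJ)/def2-SVP and at ωB97M-V/def2-TZVP.

How often such an estimate holds was counted on some computed cases of the class; for further cases it may hold less often.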